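I start with what is drawn. The reactant is `CC(C)O[C@@H:4]([O:7][CH:6]=[CH2:2])[CH:9]=[CH2:5]`. C4 is a saturated carbon with three groups on it that matter. One is an isopropoxy group. One is O7, which runs on to a vinyl group made of C6 and C2. One is a second vinyl group made of C9 and C5. I walk round from O7 through C6, C2, C5 and C9 back to C4. That makes six atoms, and the reacting atoms form a boat-shaped ring of six at the transition state.

Now the product, `CC(C)O/[CH:4]=[CH:9]\[CH2:5][CH2:2][CH:6]=[O:7]`. I list what must happen. C2-C5 forms. O7-C4 breaks. C6-O7 rises to a double bond, and the aldehyde appears at C6. C4-C9 rises to a double bond and keeps the isopropoxy group on C4. C2-C6 drops to a single bond. C9-C5 drops to a single bond. One bond forms and one bond breaks.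

What would one expect from the structures alone? The forecaster pictured a single cyclic passage with no intermediate, so the path should run in one stage. The forecaster reasoned that the isopropoxy oxygen would support positive character growing at C4. On the sequence it expected the breaking of the carbon-oxygen bond to come before the making of the carbon-carbon bond. The forecaster judged the step exothermic, since a carbonyl group would be gained, and it expected an early transition state. For the barrier it thought that the oxygen substituent should bring the value down, while the boat shape should push it up again. The forecaster concluded with a value that would balance these two effects.

Now I follow the path. I need conventions before I go on: the level is B3LYP-D3(BJ)/def2-SVP in the gas phase and the energies are given in electronic energy, unless something else is named; a barrier is counted from the minimum at the reactant end of the path. I also fix the measure of bonding: the bond orders are of Wiberg's kind, in the IAO basis.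

I begin on the reactant side of the top and look at the two ends of the ring. There, 26% into the stretch of the path in which the bonds change, the electronic energy at B3LYP-D3(BJ)/def2-SVP in the gas phase stands at 22.0 kcal/mol above the minimum at the reactant end of the path; C2-C5 is 2.71 Å long (bond order 0.10), O7-C4 is 1.87 Å long (0.49).

Where is the top? In the calculation, the transition state lies at 43% of the stretch of the path in which the bonds change. On its position: the blind forecast that the transition state would be early does not hold: judged by how far the bond changes have come, the transition state is central.

How high is it? The computed path has a barrier in electronic energy above the minimum at the reactant end of the path at B3LYP-D3(BJ)/def2-SVP in the gas phase that comes to 24.4 kcal/mol. Beside it I set the second level, which gives a barrier in electronic energy above the minimum at the reactant end of the path at ωB97M-V/def2-TZVP//B3LYP-D3(BJ)/def2-SVP in the gas phase that comes to 31.4 kcal/mol. As for the height, the blind forecast of 29.0 kcal/mol for the barrier in electronic energy above the minimum at the reactant end of the path at B3LYP-D3(BJ)/def2-SVP in the gas phase lies 4.6 kcal/mol over the calculated value.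

I go on past the top and look at the same two bonds again. On the product side, 75% into the stretch of the path in which the bonds change, the electronic energy at B3LYP-D3(BJ)/def2-SVP in the gas phase stands at 14.5 kcal/mol above the minimum at the reactant end of the path; C2-C5 is 2.06 Å long (bond order 0.66), O7-C4 is 2.38 Å long (0.07).

Two questions are left. Which of the two bonds changes sooner? The blind forecast that O7-C4 would change before C2-C5 along the path holds: along the path O7-C4 changes before C2-C5. And the shape of the whole path? The forecast that the path would run in one stage holds: the path has a single stage.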